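`C[N:6]([C:9](C(F)F)=[O:3])[SiH:4](C)C>>C/[N:6]=[C:9](\C(F)F)[O:3][SiH:4](C)C`

`CC(C)[C:9](=[O:3])[N:6](C)[SiH:4](C)C>>CC(C)/[C:9]([O:3][SiH:4](C)C)=[N:6]\C`

As drawn, from left to right, either reaction is a 1,3-shift of a silyl group from nitrogen to oxygen.

Both reactions start from a tertiary amide in which N6 carries a methyl group and a dimethylsilyl group, the silicon atom Si4 bearing one hydrogen and two methyl groups. In this amide the carbonyl carbon C9 is double-bonded to O3 and single-bonded to N6. In both reactions, Si4-O3 forms and Si4-N6 breaks in the same step, while C9-O3 drops to a single bond and N6-C9 rises to a double bond. The one group that differs is the third substituent on C9. The difluoromethyl member has a difluoromethyl group there, a carbon bearing two fluorine atoms and one hydrogen; the isopropyl member has an isopropyl group, a carbon bearing two methyl groups and one hydrogen. C9 is an end of neither Si4-O3 nor Si4-N6. It is bonded directly to O3 and N6, the two atoms at which the bonds to silicon form and break, and it is an end of both bonds whose drawn order changes. Each product is a silyl imidate: N6 is double-bonded to C9 and carries its methyl group, and O3 links C9 to Si4.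

Electronic energy and the level B3LYP-D3(BJ)/def2-SVP hold for every barrier here; no structure is optimised anew in the solvent model: the geometries are the gas-phase ones; the zero of both barriers is the reactant at its lowest located minimum; two barriers that lie 1.0 kcal/mol or less apart count as too close to call. The barriers in the gas phase are 18.4 kcal/mol for the difluoromethyl member and 14.9 kcal/mol for the isopropyl member, a gap of 3.5 kcal/mol with the isopropyl member as the lower. The difluoromethyl member comes to a barrier of 19.4 kcal/mol in a conductor-like polarizable continuum model of acetonitrile, the isopropyl member to one of 15.3 kcal/mol: the isopropyl member has the lower one, by 4.1 kcal/mol. Between the gas phase and the conductor-like model of acetonitrile the two barriers move by +1.0 kcal/mol (the difluoromethyl member) and +0.4 kcal/mol (the isopropyl member); with its sign, as the isopropyl member's barrier less the difluoromethyl member's, the gap reads -3.5 kcal/mol and then -4.1 kcal/mol: a move of 0.6 kcal/mol. With 244 pairs of 171 reactions of this class counted, a single barrier moves by a median of 0.8 kcal/mol, the gap of a pair by a median of 0.2 kcal/mol, signs left aside; eight of ten gaps keep within 0.5 kcal/mol; counted over the 162 pairs whose gap is called in the gas phase: the same order in the conductor-like model of acetonitrile in 152, the other order in none, too close to call in 10; the count holds this pair too. Should a further pair of this class come up, the gap in the gas phase carries over to the conductor-like model of acetonitrile as it is, within 0.5 kcal/mol in eight cases of ten; against a gap's 0.2 kcal/mol, a barrier's own median move is 0.8 kcal/mol: twice as much or more; the 0.5 kcal/mol comes from the spread of the gaps' moves and holds nothing of the error of the continuum model. The gap of this pair moves by 0.6 kcal/mol, which lies beyond the 0.5 kcal/mol of eight in ten; the order of the two holds, with the isopropyl member the lower in the gas phase as in the conductor-like model of acetonitrile.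

How often such an estimate holds was counted on some computed cases of the class; for further cases it may hold less often.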